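Notes to self on the amide fragmentation `CC[C:8](=O)[NH:5][CH3:1]>>CC[CH:8]=O.[NH:5]=[CH2:1]`. Start from the reactant as drawn, `CC[C:8](=O)[NH:5][CH3:1]`. The carbonyl carbon C8 carries an ethyl group, the carbonyl oxygen and the nitrogen N5. N5 carries one hydrogen and the methyl carbon C1, and H1 is one of the hydrogens on C1. The products are `CCC=O` and `C=N`.

Reading the two sides against each other gives the bond changes. The amide bond C8-N5 breaks. C1-H1 breaks, and that same hydrogen ends up on the carbonyl carbon, where C8-H1 forms. N5-C1 rises to a double bond, which leaves the imine fragment. The atoms involved are C8, N5, C1 and H1, and at the saddle point these reacting atoms form a ring of four atoms.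

The geometries come from B3LYP-D3(BJ)/def2-SVP: the saddle point and the minima on either side of it were optimised there. Every other level below is a single point on those structures.

Questions to carry forward. How high is the climb for moving H1 across while the amide bond goes? What does the number look like when the level is changed? How do the two ends of the path compare in energy?

Convention before any energy: what follows is electronic energy at B3LYP-D3(BJ)/def2-SVP in the gas phase wherever nothing else is named, with each barrier counted from the minimum at the reactant end of the path.

For the step at the geometry's own level, the calculation finds a 93.8 kcal/mol barrier in electronic energy above the minimum at the reactant end of the path at B3LYP-D3(BJ)/def2-SVP in the gas phase. The two ends of the path are separated by a reaction energy in electronic energy between the minima at the two ends of the path at B3LYP-D3(BJ)/def2-SVP in the gas phase that comes to 39.3 kcal/mol.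

Now the other levels, one after another. The single points on the same structures yield a 94.6 kcal/mol barrier in electronic energy above the minimum at the reactant end of the path at M06-2X/def2-TZVP//B3LYP-D3(BJ)/def2-SVP in the gas phase. As for the shift, in electronic energy in the gas phase, the change from B3LYP-D3(BJ)/def2-SVP to M06-2X/def2-TZVP//B3LYP-D3(BJ)/def2-SVP moves the barrier, counted from the minimum at the reactant end of the path, by 0.8 kcal/mol, which counts as about the same. Alongside it stands a reaction energy in electronic energy between the minima at the two ends of the path at M06-2X/def2-TZVP//B3LYP-D3(BJ)/def2-SVP in the gas phase that comes to 38.1 kcal/mol.

The remaining level returns a 93.7 kcal/mol barrier in electronic energy above the minimum at the reactant end of the path at ωB97M-V/def2-TZVP//B3LYP-D3(BJ)/def2-SVP in the gas phase. Its end points give a reaction energy in electronic energy between the minima at the two ends of the path at ωB97M-V/def2-TZVP//B3LYP-D3(BJ)/def2-SVP in the gas phase that comes to 37.1 kcal/mol. For the barrier against the starting level, in electronic energy in the gas phase, the change from B3LYP-D3(BJ)/def2-SVP to ωB97M-V/def2-TZVP//B3LYP-D3(BJ)/def2-SVP moves the barrier, counted from the minimum at the reactant end of the path, by 0.1 kcal/mol, which counts as about the same.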